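Student: In this rearrangement, which atom actually moves, and how does the molecule get from one carbon skeleton to the other?

Tutor: Let us read the structures as drawn. The reactant is `C/C(O)=[C:7](/O)[CH:5](C)[C-:9]=[NH2+:1]`. C5 is a carbon bearing one hydrogen and a methyl group, and it has two further neighbours. One is C7, an alkene carbon that carries a hydroxyl group and is doubly bonded to another carbon bearing a hydroxyl group and a methyl group. The other neighbour is C9, drawn with a negative formal charge and a double bond to N1, which carries two hydrogens and a positive formal charge. C9 has only these two neighbours, C5 and N1.

Now the product, `C/C(O)=[C:7](O)\[C:9]([NH2:1])=[CH:5]\C`. The dihydroxy alkene unit is unchanged inside, but C7 is now attached to C9. C5 keeps its hydrogen and its methyl group and is drawn with a double bond to C9. N1 is a plain amino group on C9, and the formal charges are gone.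

So the answer to your opening question can be read from the drawings: the whole alkenyl group moves by one position along the chain. C7-C9 forms. C7-C5 breaks. C9-C5 rises to a double bond, and C9-N1 drops to a single bond. The three carbons C5, C7 and C9 are the atoms involved in the shift, and at the transition state they form a ring of three atoms.

That leaves questions which the drawings cannot settle. Where do C7 and C9 stand at the start of the stretch in which the bonds change? Does C7 take hold of C9 and let go of C5 in one motion, or in sequence? How high is the barrier, and where does the molecule end up in energy?

Two conventions are needed. On bonding, bond orders are Wiberg bond orders in the IAO basis and charges are IAO charges. On energies, what follows is electronic energy at B3LYP-D3(BJ)/def2-SVP in the gas phase wherever nothing else is named, with each barrier counted from the minimum at the reactant end of the path.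

Start at the reactant end and look at the two bonds of C7 that take part in the shift. The calculation gives the following situation: 1% into the stretch of the path in which the bonds change, the electronic energy at B3LYP-D3(BJ)/def2-SVP in the gas phase stands at 4.5 kcal/mol above the minimum at the reactant end of the path; C7-C9 is 2.23 Å long (bond order 0.09), C7-C5 is 1.52 Å long (0.95).

Next comes the question of sequence for the two bonds at C7. According to the calculation, along the path C7-C9 changes before C7-C5.

What does the top of the path cost? For the passage over it the calculation gives a barrier of 20.0 kcal/mol in electronic energy above the minimum at the reactant end of the path at B3LYP-D3(BJ)/def2-SVP in the gas phase. With the same geometries, the second method gives a barrier of 24.2 kcal/mol in electronic energy above the minimum at the reactant end of the path at ωB97M-V/def2-TZVP//B3LYP-D3(BJ)/def2-SVP in the gas phase.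

Finally, go to the product end and look again at the same two distances, and at the energy relative to where we started. In the calculation, 99% into the stretch of the path in which the bonds change, the electronic energy at B3LYP-D3(BJ)/def2-SVP in the gas phase stands at -6.3 kcal/mol above the minimum at the reactant end of the path; C7-C9 is 1.50 Å long (bond order 0.98), C7-C5 is 2.30 Å long (0.03).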